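A: How high is the barrier here?

B: Take the drawing first. `c12c([C@H](Nc3cccc(c3C)Cl)[N:3](C2=O)[CH:2]2[CH2:5][CH2:4][N:9]([C:6]([O:7]CC)=O)[CH2:8][CH2:1]2)cccc1`

A: What moves?

B: The ring atoms run C8-C1-C2-C5-C4-N9. N9 carries the ethyl carbamate through C6, and C2 carries N3 of a five-membered lactam fused to a benzene ring. The step is a piperidine ring leaving its chair.

A: Where do the geometries come from?

B: Both geometries and energies were produced by a neural network potential, OrbMol v2.

A: Now the forecast, made from the drawing alone.

B: The forecaster read N9 as the key corner, its electrons donated into the carbonyl at C6, which left the ring with one nearly planar point. Softer torsions about the bonds to N9 were taken to make eclipsing at the transition state cost somewhat less than in cyclohexane, and the flattened corner was thought to spare the twist-boat some of its strain. Against that gain the forecaster set the carbamate, which preferred to stay coplanar with C4 and C8 while its carbonyl oxygen and O7 pressed on the neighbouring methylene hydrogens, a pressure that changed only modestly along the motion. The lactam nitrogen N3 on C2, far from N9 across the ring, was seen to take a pseudo-equatorial place in the twist-boat, avoiding flagpole contacts at the price of mild gauche contacts with hydrogens on C1 and C5. The aryl amino arm and the lactam carbonyl were judged bystanders that might turn a little for a small penalty. The forecaster therefore began from the cyclohexane values, took a fair amount off the barrier for the flat nitrogen, took a little off the end point, and let the substituent add almost nothing.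

A: Which shapes does the calculation find?

B: From the chair the ring goes over to a twist-boat. The chair is the one in which N3 on C2 is equatorial.

A: And the energies?

B: The measure is gas-phase electronic energy, from the starting minimum. The ring faces a climb of 6.4 kcal/mol to the saddle point. A single starting conformer underlies the barrier. On the barrier the forecaster said 9.8 kcal/mol, which is 3.4 kcal/mol too high. The step ends 2.0 kcal/mol above its start. The ring then has a barrier of 4.4 kcal/mol for the way back. The forecast of 4.8 kcal/mol for the end minus the start was 2.8 kcal/mol too high.

A: Which level stands behind those energies?

B: The potential was trained to match ωB97M-V with def2-TZVPD.

A: What of the ring's shape along the way?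

B: At the saddle point the total pucker of the ring comes to 0.62 Å; it is 0.56 Å in the chair and 0.79 Å in the twist-boat. The twist about C6-N9 (zero when flat) is about 0° in the transition state.

A: Where does the step end?

B: The other chair lies beyond this step and was not calculated.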